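Which bonds change in the step `COC(=O)c1ccc([C:9]([CH2:4][O:7][CH:3]=[CH2:5])=[CH2:1])cc1>>COC(=O)c1ccc([C:9](=[CH2:4])[CH2:1][CH2:5][CH:3]=[O:7])cc1`, and how high is its barrier?

The ring in which the bonds change is a ring of six reacting atoms at the transition state, C1, C9, C4, O7, C3 and C5, and its shape there is a boat. Each of these atoms can be read off the drawn reactant `[CH2:5]=[CH:3][O:7][CH2:4][C:9](=[CH2:1])c1ccc(C(=O)OC)cc1`. C9 carries the aryl ring, and the ester group is para to C9 on that ring. C9 also has a double bond to the methylene end C1 and a single bond to C4, a methylene group. C4 is joined to the ether oxygen O7, O7 is joined to C3, and C3 has a double bond to a second methylene end, C5. As drawn, the six atoms make an open chain with C1 and C5 at its two ends, and the reactant has carbon-carbon double bonds at C9-C1 and C5-C3.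

The product `[CH2:4]=[C:9]([CH2:1][CH2:5][CH:3]=[O:7])c1ccc(C(=O)OC)cc1` tells what has to happen to reach it. C1 and C5 are bonded there, so C5-C1 forms, and this is the one new bond of the step. O7 is no longer joined to C4, so O7-C4 breaks, and this is the one bond that is lost. C3 is now an aldehyde carbon, so C3-O7 rises to a double bond and C5-C3 drops to a single bond. C9 now has its double bond to C4, so C4-C9 rises to a double bond and C9-C1 drops to a single bond. In the product a chain of C1, C5 and C3 runs from C9 to the aldehyde oxygen O7, and C4 is a methylene end on C9. All six changes belong to the same step, and no bond of the aryl ring or the ester group is among them.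

Energies are electronic, at B3LYP-D3(BJ)/def2-SVP; the barrier is counted from the minimum at the reactant end of the path; each number in a solvent rests on single points at the gas-phase geometries and is set against the gas phase; 0.5 kcal/mol or less counts as about the same. For this step the calculation gives a barrier of 29.4 kcal/mol in the gas phase. In acetonitrile the conductor-like model lowers the barrier by 0.8 kcal/mol and SMD lowers it by 1.0 kcal/mol. In toluene the conductor-like model lowers the barrier by 0.4 kcal/mol and SMD lowers it by 0.9 kcal/mol: the first counts as about the same as in the gas phase. In the conductor-like model the barrier comes out about the same in acetonitrile and in toluene: 0.4 kcal/mol apart. The charges are IAO charges. The labelled atoms are C1, C9, C4, O7, C3 and C5, and at them C5-C1 forms, O7-C4 breaks, C3-O7 and C4-C9 rise to double bonds, and C5-C3 and C9-C1 drop to single bonds. The labelled atoms bear 0.12 e more charge, whatever its sign, at the transition state than at the reactant end of the path. Take 100 steps computed alike whose labelled atoms bear over 0.10 e more charge, signs aside, at the transition state: acetonitrile in the conductor-like model lowers the barrier in 64 of them, leaves it about the same in 20 and raises it in 16; this step is among the 64 with the lower barrier; in SMD acetonitrile lowers this step's barrier.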